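`[CH2:7]=[N+:1]=[N-:3].C/[CH:9]=[CH:8]/C>>C[C@H:9]1[CH2:7][N:1]=[N:3][C@@H:8]1C`

`[CH2:7]=[N+:1]=[N-:3].COB(OC)/[CH:9]=[CH:8]/C>>COB(OC)[C@@H:9]1[CH2:7][N:1]=[N:3][C@H:8]1C`

As drawn, from left to right, either reaction is a 1,3-dipolar cycloaddition of a diazo compound to an alkene.

The single change between the two structures lies on C9 of the alkene: the methyl member carries a methyl group there, and the dimethoxyboryl member carries a boron atom bearing two methoxy groups. The diazo compound in each reaction is diazomethane, a three-atom chain in which the methylene carbon C7 is joined to the central nitrogen N1, with its formal positive charge, and N1 is joined to the terminal nitrogen N3, with its formal negative charge. The alkene has its double bond between C9 and C8, drawn trans, and C8 bears a methyl group in each member. The bond changes are the same in the two reactions. C7-C9 forms, and N3-C8 forms. C7-N1 drops to a single bond, and C9-C8 drops to a single bond. N1-N3 is drawn double on each side of the arrow. The varied group stands directly on C9, an atom that gains a bond. Each product is a pyrazoline, a five-membered ring of C7, N1, N3, C8 and C9. The methyl member's product has a methyl group on C9, and the dimethoxyboryl member's product has the dimethoxyboryl group there.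

For either member a barrier is the height above the separated molecules; one set of geometries, from B3LYP-D3(BJ)/def2-SVP, serves both levels; two barriers that lie 1.0 kcal/mol or less apart count as too close to call; the kind of energy and the medium stay the same throughout: electronic energy, in the gas phase.

At B3LYP-D3(BJ)/def2-SVP the calculation gives 15.4 kcal/mol for the methyl member and 11.2 kcal/mol for the dimethoxyboryl member, a gap of 4.2 kcal/mol with the dimethoxyboryl member as the lower.

The methyl member's barrier stands at 19.0 kcal/mol and the dimethoxyboryl member's at 14.5 kcal/mol at ωB97M-V/def2-TZVP; the dimethoxyboryl member's is the lower by 4.5 kcal/mol.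

Going from B3LYP-D3(BJ)/def2-SVP to ωB97M-V/def2-TZVP, the barrier of the methyl member moves by +3.6 kcal/mol, that of the dimethoxyboryl member by +3.3 kcal/mol; with its sign, as the dimethoxyboryl member's barrier less the methyl member's, the gap reads -4.2 kcal/mol and then -4.5 kcal/mol: a move of 0.3 kcal/mol.

Across 122 counted pairs of 139 reactions in this class, a barrier's move has a median size of 3.6 kcal/mol, a gap's move one of 0.3 kcal/mol, and eight of ten gaps move by no more than 0.6 kcal/mol; counted over the 102 pairs whose gap is called at B3LYP-D3(BJ)/def2-SVP: the same order at ωB97M-V/def2-TZVP in 99, the other order in none, too close to call in 3; the count takes in this pair too.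

If a further pair of this class is in question, the gap at ωB97M-V/def2-TZVP is estimated as the gap at B3LYP-D3(BJ)/def2-SVP, plus or minus 0.6 kcal/mol in eight cases of ten; against a gap's 0.3 kcal/mol, a barrier's own median move is 3.6 kcal/mol: twice as much or more; how true either level is lies outside these numbers.

The gap of this pair moves by 0.3 kcal/mol, which lies within the 0.6 kcal/mol that covers eight cases of ten; the dimethoxyboryl member has the lower barrier at B3LYP-D3(BJ)/def2-SVP and at ωB97M-V/def2-TZVP alike: the order holds.

How often such an estimate holds was counted on some computed cases of the class; for further cases it may hold less often.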